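What could the forecaster see? It could see the structures and the bonds that change. It could see the level and the medium too. It saw no number of the calculation.

I start from the same drawing: `C1CC1[N+:2](=[CH2:5])[O-:6].COC(OC)[C:1]#[CH:4]>>COC(OC)[C:1]1=[CH:4][O:6][N:2](C2CC2)[CH2:5]1`. The step drawn here, read from left to right, is a 1,3-dipolar cycloaddition of a nitrone to an alkyne. Partner A is `[CH2:5]=[N+:2]([O-:6])C1CC1`, which bears N2, C5 and O6, and partner B is `[CH:4]#[C:1]C(OC)OC`, which bears C1 and C4.

I read the left side first. N2 carries the plus charge and O6 the minus charge. N2 also bears the cyclopropyl group. C5 is a bare methylene end, double-bonded to N2. C1 and C4 share the triple bond. C1 bears the carbon with two methoxy groups. C4 bears a hydrogen. Now the right side. C5-C1 forms. O6-C4 forms. C5-N2 drops to a single bond. C1-C4 stands as a double bond on this side. The new ring has five atoms: C1, C4, O6, N2 and C5. I commit to that reading and turn to the forecast.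

The forecaster reasoned that the bare C5 would be an open and reactive end. It expected the carbon with the two methoxy groups to stand right beside the forming C5-C1 bond. It judged this orientation the harder of the two. The forecaster expected a barrier somewhat above that of the other orientation. The forecaster reasoned that the carbon-carbon bond would be the stronger interaction. It mistook C5 for the more nucleophilic end, which in a nitrone is the oxygen. It expected C5-C1 to be the shorter partial bond and O6-C4 the longer one. Both partial bonds should stay long because the step should release much energy. The forecaster concluded that the transition state would be early.

I turn to the calculation now. Its terms come once: unless something else is named, an energy here is an electronic energy at ωB97M-V/def2-TZVP on geometries from B3LYP-D3(BJ)/def2-SVP in the gas phase and a barrier is counted from the separated molecules. Over the whole step the calculation gives a -53.5 kcal/mol reaction energy between the separate, relaxed molecules of the two sides, in electronic energy at ωB97M-V/def2-TZVP//B3LYP-D3(BJ)/def2-SVP in the gas phase.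

Next, the frontier orbitals. Partner A has the HOMO of partner A at -6.1 eV at B3LYP-D3(BJ)/def2-SVP and the LUMO of partner A at -0.8 eV at B3LYP-D3(BJ)/def2-SVP. Partner B has the HOMO of partner B at -7.5 eV at B3LYP-D3(BJ)/def2-SVP and the LUMO of partner B at 0.7 eV at B3LYP-D3(BJ)/def2-SVP. The gap from the HOMO of partner A to the LUMO of partner B at B3LYP-D3(BJ)/def2-SVP, 6.7 eV, and the gap from the HOMO of partner B to the LUMO of partner A at B3LYP-D3(BJ)/def2-SVP, 6.7 eV, are about the same.

Now the cost of reaching the saddle point. The electronic distortion energy of partner A at B3LYP-D3(BJ)/def2-SVP in the gas phase, 16.5 kcal/mol, is larger than that of partner B, 9.6 kcal/mol. The 16.5 kcal/mol of electronic energy to distort partner A, the 9.6 kcal/mol of electronic energy to distort partner B and the electronic interaction energy of -18.5 kcal/mol between them add up to the barrier of 7.6 kcal/mol in electronic energy above the separated molecules at B3LYP-D3(BJ)/def2-SVP in the gas phase.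

Then the barrier itself. The climb I want is a barrier of 13.0 kcal/mol above the separated molecules, in electronic energy at ωB97M-V/def2-TZVP//B3LYP-D3(BJ)/def2-SVP in the gas phase. The blind forecast of 16.0 kcal/mol for the barrier in electronic energy above the separated molecules at ωB97M-V/def2-TZVP//B3LYP-D3(BJ)/def2-SVP in the gas phase was 3.0 kcal/mol too high.

Now the geometry of the saddle point. The optimised structure has C5-C1 measuring 2.20 Å at the transition state. The forecast of 2.22 Å for C5-C1 was 0.02 Å too long, which counts as a hit. The carbon-oxygen contact is next, and the structure shows O6-C4 measuring 2.10 Å. The forecast of 2.35 Å for O6-C4 was 0.25 Å too long. For scale, I look at the finished ring, which has C5-C1 measuring 1.51 Å at the product end of the path and O6-C4 measuring 1.36 Å.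

I want a measure of the bonds themselves. The bond orders are of Wiberg's kind, in the IAO basis and the charges are IAO charges, at B3LYP-D3(BJ)/def2-SVP. The bond order of C5-C1 at the transition state, 0.33, and that of O6-C4, 0.33, are about the same. Elsewhere in the ring the structure has C5-N2 with a bond order of 1.41 at the transition state, C1-C4 with a bond order of 2.49 and N2-O6 with a bond order of 1.22. Along the path the bonds change in one stage.

How far have the two new bonds come? C5-C1 stands at 33% of its change in bond order at the transition state, and O6-C4 stands at 29% of its change in bond order. The two forming bonds have made 31% of their change in bond order on average. I check the balance between them. At the transition state, C5-C1 and O6-C4 are about equally far along, with a synchronicity of 0.94 at the transition state.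

That leaves the look of the transition state. The blind forecast that the transition state would be early holds: this is an early transition state.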